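Across `C=[CH:7][O:8][C:4](N)=[CH2:6]>>C=[CH:7][CH2:6][C:4](N)=[O:8]`, the bond C7-C6 has to form and the bond C7-O8 has to break.

What changes in this step is this: a carbon-carbon bond forms, a carbon-oxygen bond breaks, a carbon-oxygen single bond becomes a double bond and a carbon-carbon double bond becomes a single bond; the class of this step holds steps that start from one molecule, taken from a public data set and computed anew, that share one pattern of such changes with it. For the class it counts which bonds change and which of them share an atom, nothing else in the molecule; no member has more than 10 non-hydrogen atoms.

What sits at these atoms in the reactant? O8 is an ether oxygen, bonded to C7 on one side and to C4 on the other, and it bears nothing else. C7 is the inner carbon of a vinyl group: it carries one hydrogen and a double bond to a terminal methylene carbon. C4 carries the amino group, and C6, joined to C4 by a double bond, is a methylene end with two hydrogens.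

Where does the vinyl group end up? It ends up on C6.

What becomes of the two bonds at C4? C4-O8 rises to a double bond, and C4-C6 drops to a single bond.

What is new in the product? It is a primary amide: C4 bears a carbonyl oxygen, O8, beside its amino group, and C6 is now a methylene link between C4 and the vinyl group.

What do the reacting atoms form at the saddle point? C7, O8, C4 and C6 form a ring of four atoms there.

On geometries from B3LYP-D3(BJ)/def2-SVP throughout: electronic energies in the gas phase, with barriers from the minimum at the reactant end of the path.

Between M06-2X/def2-TZVP and ωB97M-V/def2-TZVP this step's barrier moves by -3.1 kcal/mol: from 57.3 kcal/mol to 54.2 kcal/mol. The class's own record, 82 steps computed alike: a median move of -3.0 kcal/mol, eight of ten from -3.8 kcal/mol to -1.1 kcal/mol: this step lies inside that span. What carries over to a next step computed alike is the barrier at M06-2X/def2-TZVP plus the class's median, with an allowance of 1.9 kcal/mol, as an estimate of the barrier at ωB97M-V/def2-TZVP: it held in eight of ten or more of these steps. This step's own barriers, 57.3 kcal/mol at M06-2X/def2-TZVP and 54.2 kcal/mol at ωB97M-V/def2-TZVP, differ by 3.1 kcal/mol; the class's median added gives a sum of 54.3 kcal/mol, 0.1 kcal/mol away: within the allowance. This step is one of the 82 steps counted.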